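`N#CC[C:4]#[N+:5][S-:6].COC[C:3](c1ncco1)=[O:7]>>COC[C@:3]1(c2ncco2)[S:6][N:5]=[C:4](CC#N)[O:7]1`

`[CH:4]#[N+:5][S-:6].COC[C:3](c1ncco1)=[O:7]>>COC[C@:3]1(c2ncco2)[S:6][N:5]=[CH:4][O:7]1`

Taken from left to right as drawn, the one reaction is a 1,3-dipolar cycloaddition of a nitrile sulfide to a carbonyl group and so is the other.

The single change between the two structures lies on C4, which bears a cyanomethyl group in the cyanomethyl member and a hydrogen atom in the hydrogen member. Two molecules stand on the left-hand side of each reaction. One is the nitrile sulfide, a chain of C4, N5 and S6 with a triple bond between C4 and N5, a positive formal charge on N5 and a negative formal charge on S6. The other is the same ketone in both members: its carbonyl group consists of C3 and O7, and C3 bears a methoxymethyl group and an oxazole ring, attached through the ring carbon that lies between the ring nitrogen and the ring oxygen. One molecule stands on the right-hand side: a neutral five-membered ring of C3, S6, N5, C4 and O7. Its two new bonds are C4-O7 and S6-C3. C4-N5, a triple bond on the left-hand side, is a double bond on the right-hand side, and O7-C3 drops to a single bond. The formal charges on N5 and S6 are gone, and C3 now carries four different substituents. On both sides the changed group sits directly on C4, an atom whose bonds change. In the cyanomethyl member, a methylene carbon joins C4 to the cyano group, whose carbon stands two bonds from C4.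

Lower means more negative or less positive, and a lower member is named only where the two differ by more than 1.0 kcal/mol; right-hand side less left-hand side, taken between the separate, relaxed molecules of the two sides: that is either member's reaction energy; the same structures, those optimised in the gas phase, are used in both media; neither the kind of energy nor the level changes: each number is an electronic reaction energy at B3LYP-D3(BJ)/def2-SVP.

The cyanomethyl member's reaction energy in the gas phase amounts to -37.9 kcal/mol, the hydrogen member's to -33.0 kcal/mol: the cyanomethyl member is lower in reaction energy by 4.9 kcal/mol.

In a conductor-like polarizable continuum model of acetonitrile the cyanomethyl member shows a reaction energy of -31.5 kcal/mol, the hydrogen member one of -28.2 kcal/mol; the difference comes to 3.3 kcal/mol, and the lower value belongs to the cyanomethyl member.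

Subtracting the cyanomethyl member's reaction energy from the hydrogen member's gives the energy of a formal exchange: the hydrogen member's reaction forwards, the cyanomethyl member's backwards.

The shifts from the gas phase to the conductor-like model of acetonitrile are +6.4 kcal/mol (the cyanomethyl member) and +4.8 kcal/mol (the hydrogen member); with its sign, the difference is +4.9 kcal/mol before and +3.3 kcal/mol after the change, 1.6 kcal/mol apart.

The count for this class covers 38 pairs built from 36 reactions: signs aside, the median is 4.8 kcal/mol for a reaction energy's shift and 1.6 kcal/mol for a difference's change, and 2.8 kcal/mol bounds the change in eight pairs out of ten; for the 31 pairs that can be ranked in the gas phase, the ranking in the conductor-like model of acetonitrile is the same in 29, reversed in 1 and too close to call in 1; this pair is part of that count.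

For one more pair from the class, the difference in the gas phase is kept as the estimate in the conductor-like model of acetonitrile, with 2.8 kcal/mol either way covering eight cases out of ten; the lower member stays the lower in 29 of 31 pairs that can be ranked; for a single reaction energy the median shift is 4.8 kcal/mol, two times the difference's 1.6 kcal/mol or more; agreement between the two settings is counted; the accuracy of the continuum model is a separate matter.

For this pair the rule is off by 1.6 kcal/mol, a miss within the 2.8 kcal/mol that covers eight pairs in ten; and the cyanomethyl member keeps the lower reaction energy from the gas phase to the conductor-like model of acetonitrile.

How often such an estimate holds was counted on some computed cases of the class; for further cases it may hold less often.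

On the same geometries the more reliable ωB97M-V/def2-TZVP gives gas-phase reaction energies of -45.9 kcal/mol for the cyanomethyl member and -40.3 kcal/mol for the hydrogen member.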